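The forecaster could see the two drawn structures, the list of bonds that change, and the level and medium of the calculation; it could see no energy, no length and no bond order. The reactant `C[C:5]1=[N:6]N[C:9](=O)[N:2](C)C1` is a six-membered ring. In it N2 carries a methyl group and is bonded to the carbonyl carbon C9 and to a ring methylene. That methylene is joined to C5, which bears a methyl group and is double-bonded to N6. The product `C[N:2]1C[C@@:5]1(C)[N:6]1N[C:9]1=O` contains two three-membered rings joined through the C5-N6 bond. With labels the step reads `C[C:5]1=[N:6]N[C:9](=O)[N:2](C)C1>>C[C@@:5]1([N:6]2N[C:9]2=O)C[N:2]1C`. The N2-C5 bond forms and closes a ring of N2, C5 and the methylene carbon. The C9-N6 bond forms and closes a ring of N6, its neighbouring nitrogen and C9. The N2-C9 bond breaks, and C5-N6 drops to a single bond. The four reacting atoms N2, C5, N6 and C9 make up a four-membered ring at the transition state.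

From these structures the forecaster reasoned that everything on the product side would cost energy. It reasoned that two small rings would have to be built in the same step and that the lone pair of N2 would give up its sharing with the carbonyl group. The forecaster argued that neither a charge nor an outside base would help the step along, so the barrier should lie beyond ordinary thermal reach. The forecaster inferred that a product standing above the reactant in energy should place the transition state late. The bond from N2 to the carbonyl carbon was therefore expected to be stretched past a normal single bond. The forecaster thought that the lone pair of N6 would already stand near the carbonyl carbon, so the new bond there should be fairly advanced.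

The geometry comes next. The calculation gives a saddle point with N2-C5 at 1.53 Å and C9-N6 at 1.73 Å and N2-C9 at 1.69 Å at the transition state. For scale, the ends of the path have N2-C9 at 1.37 Å at the reactant end of the path and C9-N6 at 1.38 Å at the product end of the path. How far each bond has changed needs a measure: bond orders are Wiberg bond orders in the IAO basis and charges are IAO charges, at B3LYP-D3(BJ)/def2-SVP. On that measure N2-C5 stands at 80% of its change in bond order at the transition state, while C9-N6 stands at 48% of its change in bond order and N2-C9 stands at 47% of its change in bond order. Over all of them, the three forming and breaking bonds have made 58% of their change in bond order on average. As for the course of the reaction, the path has a single stage, and along the path C9-N6 and N2-C9 change together. The charges at the saddle point include a charge of -0.42 e on N6 at the transition state and a charge of 0.25 e on C5.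

The energies need a convention: unless something else is named, an energy here is an electronic energy at M06-2X/def2-TZVP on geometries from B3LYP-D3(BJ)/def2-SVP in the gas phase, and a barrier is counted from the minimum at the reactant end of the path. The calculation gives a reaction energy of 69.7 kcal/mol in electronic energy between the minima at the two ends of the path at M06-2X/def2-TZVP//B3LYP-D3(BJ)/def2-SVP in the gas phase. For the climb, the same saddle point gives a barrier in electronic energy above the minimum at the reactant end of the path in the gas phase of 104.1 kcal/mol at B3LYP-D3(BJ)/def2-SVP, 96.3 kcal/mol at ωB97M-V/def2-TZVP and 96.2 kcal/mol at M06-2X/def2-TZVP.

The verdicts go item by item. On the height of the climb, the blind forecast of 70.0 kcal/mol for the barrier in electronic energy above the minimum at the reactant end of the path at M06-2X/def2-TZVP//B3LYP-D3(BJ)/def2-SVP in the gas phase came out 26.2 kcal/mol too low. On the place of the saddle point along the path, the blind forecast that the transition state would be late does not hold: the transition state is central. On the forming bond at the carbonyl carbon, the blind forecast of 1.70 Å for C9-N6 at the transition state came out 0.03 Å too short, which counts as a hit. On the breaking bond, the forecast of 2.00 Å for N2-C9 came out 0.31 Å too long.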